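`[O:5]=[CH2:2].O=[NH:7]`

Let me fix what stays the same. In both reactions the partner `[NH:7]=O` meets a carbonyl group. In both, N7-H7 breaks. C2-H7 forms. O5-N7 forms. The reacting atoms C2, H7, N7 and O5 form a ring of four atoms at the transition state. The drawn double bond C2-O5 drops to a single bond. The product is a nitrite ester each time.

Now the one change. The hydrogen member is `[O:5]=[CH2:2].O=[NH:7]>>O=[N:7][O:5][CH3:2]`. The tert-butyl member is `CC(C)(C)[CH:2]=[O:5].O=[NH:7]>>CC(C)(C)[CH2:2][O:5][N:7]=O`. I compare `[CH2:2]=[O:5]` with `CC(C)(C)[CH:2]=[O:5]`. One hydrogen on C2 is replaced by a tert-butyl group. That group sits directly on C2, an atom that gains a bond. It is next to O5, one atom away. From N7 it is further off.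

What is open? How high is each barrier? Does H7 arrive at C2 in the same way in both members? Where does each step end?

I need a convention before any energy: barriers are counted from the complex of the two partners; unless something else is named they are given in electronic energy, in the gas phase, at ωB97M-V/def2-TZVP//B3LYP-D3(BJ)/def2-SVP. With that fixed, I go to the barrier, and in the calculation from the hydrogen member to the tert-butyl member the barrier in electronic energy above the complex of the two partners at ωB97M-V/def2-TZVP//B3LYP-D3(BJ)/def2-SVP in the gas phase goes up by 4.7 kcal/mol, from 34.2 kcal/mol to 38.9 kcal/mol.

Next I look at the two transition states. One more convention: by bond order is meant the Wiberg bond order in the IAO basis, at B3LYP-D3(BJ)/def2-SVP. The group stands on C2. The bond I ask about at once is C2-H7. How long is it, and how long are the other two? The optimised structures answer for all three bonds at one stroke: the two members are about the same in the C2-H7 distance, the O5-N7 distance, the N7-H7 distance, the mean share of their change in bond order that the three forming and breaking bonds have made and the synchronicity, all at the transition state.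

H7 leaves N7 and goes to C2. How does its departure compare with its arrival? For the changed member, N7-H7 and C2-H7 are about equally far along at the transition state of the tert-butyl member. I say nothing on O5-N7 here.

Where along the path does the saddle point lie? Here the transition state is central in both members.

Then the end of the step. Both products are `[CH3:2][O:5][N:7]=O` and `CC(C)(C)[CH2:2][O:5][N:7]=O`, with the group still on C2. At the far end, the reaction energy in electronic energy between the minima at the two ends of the path at ωB97M-V/def2-TZVP//B3LYP-D3(BJ)/def2-SVP in the gas phase for the tert-butyl member, -8.6 kcal/mol, is higher than that for the hydrogen member, -15.1 kcal/mol.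

One check remains. I look at the barriers at the level of the geometries themselves. The hydrogen member has a barrier for the hydrogen member of 27.8 kcal/mol in electronic energy above the complex of the two partners at B3LYP-D3(BJ)/def2-SVP in the gas phase. The tert-butyl member has a barrier for the tert-butyl member of 33.3 kcal/mol in electronic energy above the complex of the two partners at B3LYP-D3(BJ)/def2-SVP in the gas phase.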